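`C#[C:7][O:1][NH:3][CH:2]=[CH2:9]`

Let us put the bonds on the board before anything else. C9-C7 forms, and O1-C7 breaks. That is the whole of the making and breaking in `C#[C:7][O:1][NH:3][CH:2]=[CH2:9]>>C#[C:7][CH2:9]/[CH:2]=[NH+:3]\[O-:1]`.

We read the reactant `C#[C:7][O:1][NH:3][CH:2]=[CH2:9]` from left to right. An ethynyl group ends at C7, C7 hangs on O1, O1 on N3, and N3 carries a hydrogen and the vinyl group made of C2 and C9. In the product `C#[C:7][CH2:9]/[CH:2]=[NH+:3]\[O-:1]` the ethynyl carbon C7 has left the oxygen and stands on C9, which is now a methylene carbon. C2-C9 drops to a single bond. N3-C2 rises to a double bond. As drawn, N3 takes a formal positive charge and O1 a formal negative one, and the nitrogen keeps its hydrogen throughout.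

At the saddle point the reacting atoms form a ring of five atoms: C7, O1, N3, C2 and C9. So the migrating carbon is passed from one end of a four-atom chain to the other.

Now we need an energy, and we fix our convention once: unless something else is named, an energy here is an electronic energy at B3LYP-D3(BJ)/def2-SVP in the gas phase, and a barrier is counted from the minimum at the reactant end of the path. All geometries come from that level, the saddle point's and those of the two minima beside it; every other level we write down is a single point on them.

How high is the climb from the reactant minimum to this five-membered saddle point? At the geometry's own level we write on the board a barrier of 32.4 kcal/mol in electronic energy above the minimum at the reactant end of the path at B3LYP-D3(BJ)/def2-SVP in the gas phase. What stands at the far end of the path? There the same calculation leaves us with a -21.0 kcal/mol reaction energy in electronic energy between the minima at the two ends of the path at B3LYP-D3(BJ)/def2-SVP in the gas phase.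

What does the number become when we change the level and keep the geometries? Two levels remain for the board.

For the next level the computed value is a barrier of 38.0 kcal/mol in electronic energy above the minimum at the reactant end of the path at M06-2X/def2-TZVP//B3LYP-D3(BJ)/def2-SVP in the gas phase. Against our starting point, in electronic energy in the gas phase, the change from B3LYP-D3(BJ)/def2-SVP to M06-2X/def2-TZVP//B3LYP-D3(BJ)/def2-SVP raises the barrier, counted from the minimum at the reactant end of the path, by 5.6 kcal/mol. Between the two minima we find a -18.1 kcal/mol reaction energy in electronic energy between the minima at the two ends of the path at M06-2X/def2-TZVP//B3LYP-D3(BJ)/def2-SVP in the gas phase.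

Then the third entry on the board, which is a barrier of 37.8 kcal/mol in electronic energy above the minimum at the reactant end of the path at ωB97M-V/def2-TZVP//B3LYP-D3(BJ)/def2-SVP in the gas phase. It comes with a -19.9 kcal/mol reaction energy in electronic energy between the minima at the two ends of the path at ωB97M-V/def2-TZVP//B3LYP-D3(BJ)/def2-SVP in the gas phase. And for the shift, in electronic energy in the gas phase, the change from B3LYP-D3(BJ)/def2-SVP to ωB97M-V/def2-TZVP//B3LYP-D3(BJ)/def2-SVP raises the barrier, counted from the minimum at the reactant end of the path, by 5.4 kcal/mol.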